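Question: which bonds change, and between which named atoms, in the step `C[S@@:5](=O)c1cc(F)cc(F)c1.C[C:8](=[O:7])[O:2][OH:6]>>C[S@@:5](=O)(c1cc(F)cc(F)c1)=[O:6].C[C:8]([OH:7])=[O:2]`, and what do its computed barriers say for a next step of the same class? S5 in `C[S@@:5](=O)c1cc(F)cc(F)c1` carries a methyl group, one doubly bound oxygen and a phenyl ring, and that ring has fluorine at both positions meta to S5. In `CC(=O)OO`, labelled `C[C:8](=[O:7])[O:2][OH:6]`, C8 carries a methyl group and the doubly bound O7. The third bond of C8 runs to O2, O2 is singly bound to O6, and O6 ends the chain with H6. The step drawn here, read from left to right, is an oxidation of a sulfoxide to a sulfone by a peracid. The barrier is computed for the neutral sulfoxide and the neutral peracid in the gas phase, so it gives no rate, and this step alone does not show how a sulfoxide compares with its sulfide. O6 is the oxygen that passes to sulfur: S5-O6 forms and O6-O2 breaks. H6 passes from O6 to the carbonyl oxygen of the peracid: O6-H6 breaks and H6-O7 forms. At C8 the double bond changes its partner: C8-O7 drops to a single bond and O2-C8 rises to a double bond. In `C[S:5](=O)(=[O:6])c1cc(F)cc(F)c1`, S5 now bears two doubly bound oxygens beside its methyl group and its ring. In `C[C:8](=[O:2])[OH:7]`, C8 now bears a hydroxyl group made of O7 and the former H6, with O2 as the carbonyl oxygen. The geometries come from B3LYP-D3(BJ)/def2-SVP; the barriers, electronic energies in the gas phase, count from the separated molecules. At M06-2X/def2-TZVP this step's barrier is 22.5 kcal/mol, at ωB97M-V/def2-TZVP 19.3 kcal/mol: a move by -3.2 kcal/mol. For that change the class's median is -3.4 kcal/mol over 44 steps computed alike; eight of ten lie between -3.8 kcal/mol and -3.1 kcal/mol; this step lies inside that span. For a next step of this class computed alike, add the class's median to its barrier at M06-2X/def2-TZVP and allow 0.4 kcal/mol either way for the barrier at ωB97M-V/def2-TZVP: in the class itself that held for eight of ten or more of the steps. On this step itself the barrier at M06-2X/def2-TZVP lies 3.2 kcal/mol from the one at ωB97M-V/def2-TZVP; the median added brings it to 19.1 kcal/mol, 0.2 kcal/mol away: within the allowance. The 44 steps counted do not include this step.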